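`C=C/[CH:3]=[N+:5](/C)[O-:2].C/[CH:6]=[N:9]/C`

A vinyl group sits on C3 of the nitrone `C=C/[CH:3]=[N+:5](/C)[O-:2]`, and C3 is double-bonded to N5, which bears a methyl group and O2. In the imine `C/[CH:6]=[N:9]/C`, a methyl group sits on C6 and another on N9, with a double bond between these two atoms. The step as drawn is `C=C/[CH:3]=[N+:5](/C)[O-:2].C/[CH:6]=[N:9]/C>>C=C[C@H:3]1[N:5](C)[O:2][N:9](C)[C@H:6]1C`. The step drawn here, read from left to right, is a 1,3-dipolar cycloaddition of a nitrone to an imine. This way round is one of two ways in which these two partners could add; calculation alone does not settle which way such partners take in an experiment. N5 carries a formal positive charge and O2 a formal negative charge, while the imine carries no formal charge. C3 and C6 each bear one hydrogen. Two bonds form: C3-C6 joins the two carbon ends, and O2-N9 joins the oxygen of the nitrone to the nitrogen of the imine. C3-N5 drops to a single bond, and C6-N9 drops to a single bond. The product `C=C[C@@H:3]1[C@H:6](C)[N:9](C)[O:2][N:5]1C` is a neutral five-membered ring in which O2 now bears N5 and N9, and C3 and C6 are saturated ring carbons, C3 with the vinyl group and C6 with the methyl group. Electronic energies in the gas phase, barriers from the separated molecules; both levels on geometries from B3LYP-D3(BJ)/def2-SVP. The barrier of this step: 28.9 kcal/mol at B3LYP-D3(BJ)/def2-SVP; 35.1 kcal/mol at B3LYP-D3(BJ)/def2-TZVP; the move, +6.2 kcal/mol. Computed alike, 65 steps of its class show a median move of +5.2 kcal/mol; eight of ten moves range from +4.1 kcal/mol to +6.7 kcal/mol: this step lies inside that span. For a next step computed alike expect the barrier at B3LYP-D3(BJ)/def2-TZVP within 1.5 kcal/mol of its barrier at B3LYP-D3(BJ)/def2-SVP plus the class's median: among the steps counted the allowance covered eight of ten or more. With nothing added this step's barriers at B3LYP-D3(BJ)/def2-SVP and at B3LYP-D3(BJ)/def2-TZVP lie 6.2 kcal/mol apart; after the median is added the sum, 34.1 kcal/mol, stands 1.0 kcal/mol away, within the allowance. None of the 65 steps counted is this step.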